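In `Cl/[CH:6]=[CH:3]/[CH:2]=[CH2:4].Fc1ccc(C[CH:8]=[O:9])cc1>>Fc1ccc(C[C@@H:8]2[C@@H:6](Cl)[CH:3]=[CH:2][CH2:4][O:9]2)cc1` the bonds to be made are C6-C8 and C4-O9. Of the drawn double bonds, C8-O9, C6-C3 and C2-C4 each drop to a single bond, and C3-C2 rises to a double bond. C6 carries the chlorine atom; C8 is the aldehyde carbon, and it carries the methylene group that links it to the fluorinated benzene ring. The drawn product holds a six-membered ring of O9, C8, C6, C3, C2 and C4, with the chlorine atom still on C6. As drawn, from left to right, this step is a hetero-Diels-Alder reaction of a diene with a heterodienophile.

At the saddle point the reacting atoms form a ring of six atoms, and the shape is exo. That saddle point and the minima on both sides were optimised at B3LYP-D3(BJ)/def2-SVP, and each other level in this discussion is a single point on those geometries. How high is the barrier at each level? How far does the number differ from one level to the next, and how does the reaction energy read at each? For the discussion that opens here, the level is B3LYP-D3(BJ)/def2-SVP in the gas phase, the energies are given in electronic energy and a barrier is counted from the separated molecules, unless something else is named.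

Take the levels one functional after another, beginning with what each change does to the barrier. In electronic energy in the gas phase, the change from B3LYP-D3(BJ)/def2-SVP to M06-2X/def2-TZVP//B3LYP-D3(BJ)/def2-SVP raises the barrier, counted from the separated molecules, by 7.3 kcal/mol. For the next functional, in electronic energy in the gas phase, the change from B3LYP-D3(BJ)/def2-SVP to ωB97M-V/def2-TZVP//B3LYP-D3(BJ)/def2-SVP raises the barrier, counted from the separated molecules, by 7.1 kcal/mol. The last two levels share one functional and differ in basis set. With the first of this pair, in electronic energy in the gas phase, the change from B3LYP-D3(BJ)/def2-SVP to ωB97X-D/6-311+G(d,p)//B3LYP-D3(BJ)/def2-SVP raises the barrier, counted from the separated molecules, by 7.1 kcal/mol. With the second, in electronic energy in the gas phase, the change from B3LYP-D3(BJ)/def2-SVP to ωB97X-D/def2-SVP//B3LYP-D3(BJ)/def2-SVP raises the barrier, counted from the separated molecules, by 4.2 kcal/mol.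

What, then, are the barriers themselves? The geometry's own level gives a 16.9 kcal/mol barrier above the separated molecules, in electronic energy at B3LYP-D3(BJ)/def2-SVP in the gas phase. The first single point in the order comes to a 24.2 kcal/mol barrier above the separated molecules, in electronic energy at M06-2X/def2-TZVP//B3LYP-D3(BJ)/def2-SVP in the gas phase. The next one has a 24.0 kcal/mol barrier above the separated molecules, in electronic energy at ωB97M-V/def2-TZVP//B3LYP-D3(BJ)/def2-SVP in the gas phase. The pair with the shared functional opens with a 24.0 kcal/mol barrier above the separated molecules, in electronic energy at ωB97X-D/6-311+G(d,p)//B3LYP-D3(BJ)/def2-SVP in the gas phase. It closes with a 21.1 kcal/mol barrier above the separated molecules, in electronic energy at ωB97X-D/def2-SVP//B3LYP-D3(BJ)/def2-SVP in the gas phase.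

Now the product side, with the levels in the same order. The geometry's own level returns a -30.2 kcal/mol reaction energy between the separate, relaxed molecules of the two sides, in electronic energy at B3LYP-D3(BJ)/def2-SVP in the gas phase. The first single point comes to a -30.0 kcal/mol reaction energy between the separate, relaxed molecules of the two sides, in electronic energy at M06-2X/def2-TZVP//B3LYP-D3(BJ)/def2-SVP in the gas phase. The next one has a -30.2 kcal/mol reaction energy between the separate, relaxed molecules of the two sides, in electronic energy at ωB97M-V/def2-TZVP//B3LYP-D3(BJ)/def2-SVP in the gas phase. The shared functional opens with a -29.8 kcal/mol reaction energy between the separate, relaxed molecules of the two sides, in electronic energy at ωB97X-D/6-311+G(d,p)//B3LYP-D3(BJ)/def2-SVP in the gas phase. The final entry in the order is a -35.0 kcal/mol reaction energy between the separate, relaxed molecules of the two sides, in electronic energy at ωB97X-D/def2-SVP//B3LYP-D3(BJ)/def2-SVP in the gas phase.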